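`Fc1cccc(/[N:4]=[CH:2]/[CH:7]=[CH:5]\[CH3:6])c1`

H6-N4 has to be made and H6-C6 has to be broken in the reaction as drawn: `Fc1cccc(/[N:4]=[CH:2]/[CH:7]=[CH:5]\[CH3:6])c1>>Fc1cccc([NH:4]/[CH:2]=[CH:7]\[CH:5]=[CH2:6])c1`. The step drawn here, read from left to right, is a [1,5] sigmatropic shift of hydrogen from a methyl group, cis to the imine carbon and facing the lone pair of nitrogen, to the nitrogen of a 1-azadiene, giving a dienamine.

The starting molecule is an open-chain imine with an aryl group on nitrogen. N4 bears a fluorophenyl ring, with the fluorine meta to the nitrogen, and it carries no hydrogen. N4 is double-bonded to C2, and that double bond is drawn with the aryl ring trans to C7. C2 carries one hydrogen and is joined by a single bond to C7. C7 and C5, each with one hydrogen, share a carbon-carbon double bond. C6 on C5 is the methyl group, and it holds H6 and two further hydrogens. Along the chain, C2-N4 drops to a single bond, C7-C2 rises to a double bond, C5-C7 drops to a single bond and C6-C5 rises to a double bond. In the dienamine, N4 bears the former H6, the aryl ring and C2, and C6 is a terminal methylene end carrying two hydrogens.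

The class here is one where one molecule passes through the saddle point; the barriers stand above the reactant at its lowest located minimum, and B3LYP-D3(BJ)/def2-SVP supplied energies, geometries and harmonic frequencies, for an ideal gas at 298.15 K and 1 atm. To the electronic barrier are added the changes in zero-point energy and thermal enthalpy and the entropy term, which is minus the temperature times the change in entropy. For this step the calculation gives 26.2 kcal/mol in electronic energy and 24.6 kcal/mol in free energy: its correction is -1.6 kcal/mol. -1.8 kcal/mol is the median correction over 193 of the class's steps, and -2.2 kcal/mol to -1.2 kcal/mol holds four in five of them; the step told here lies inside that range. The class's lesson for a further step: electronic barrier less 1.8 kcal/mol for the barrier in free energy; a margin of 0.6 kcal/mol covered at least four in five counted steps. For this step the median correction gives 24.4 kcal/mol, the computed barrier 24.6 kcal/mol: a gap of 0.2 kcal/mol, inside the margin.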